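The question: in `N#Cc1ccc([N:9]=[N+:8]=[N-:6])cc1.N#C[C:2]#[C:7]C#N>>N#Cc1ccc(-[n:9]2[n:8][n:6][c:7](C#N)[c:2]2C#N)cc1`, which bonds change, how far have they come at the transition state, and how high is the barrier?

Partner A is `N#Cc1ccc([N:9]=[N+:8]=[N-:6])cc1`, which bears N6, N8 and N9, and partner B is `N#C[C:2]#[C:7]C#N`, which bears C2 and C7. N9 carries a benzene ring with a cyano group para to it, N8 stands in the middle of the azide chain with a formal positive charge, and N6 is the terminus with a formal negative charge. C2 and C7 are joined by the triple bond, and each of them bears a cyano group. The step drawn here, read from left to right, is a 1,3-dipolar cycloaddition of an azide to an alkyne. Two bonds form, N9-C2 and N6-C7. The product is drawn with a five-membered ring of three nitrogens and two carbons.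

From the structures alone, the forecaster reasoned that the two cyano groups on the alkyne would make it a strong acceptor for the filled azide orbitals. The cyano group on the aryl ring should weaken the donor ability of the azide somewhat, and that should keep the barrier from being very low. The forecaster expected a barrier noticeably below that of an unactivated alkyne. It mistook N6 for the nucleophilic end of the dipole and N9 for the electrophilic end, whereas in an azide the substituted nitrogen is the nucleophilic end and the terminal nitrogen the electrophilic end. The forecaster concluded that the bond from the supposed nucleophilic terminus should lead, so N6-C7 would be shorter and further along than N9-C2.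

Now the transition state. The optimised saddle point has a single imaginary frequency of 402i cm-1 and 2.14 Å for N9-C2 and 2.14 Å for N6-C7 at the transition state. The forecast of 2.30 Å for N9-C2 turned out 0.16 Å too long. As to N6-C7, the forecast of 2.10 Å for N6-C7 turned out 0.04 Å too short, which counts as a hit. The path runs in one stage.

How far has each bond come? Bond orders are Wiberg bond orders in the IAO basis and charges are IAO charges, at B3LYP-D3(BJ)/def2-SVP. On this scale, the bond order of N9-C2 at the transition state, 0.29, and that of N6-C7, 0.31, are about the same. The two forming bonds have made 24% of their change in bond order on average at the transition state, and this is an early transition state. Regarding the relative progress of the two forming bonds, the blind forecast that N6-C7 would be further along than N9-C2 at the transition state does not hold: at the transition state, N9-C2 and N6-C7 are about equally far along. Within the two partners, the saddle point shows a bond order of 2.15 for N8-N6 at the transition state and a bond order of 2.22 for C2-C7.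

How high is the barrier? The level is ωB97M-V/def2-TZVP//B3LYP-D3(BJ)/def2-SVP in the gas phase, the energies are given in electronic energy and a barrier is counted from the separated molecules, unless something else is named. The calculation gives an 18.1 kcal/mol barrier in electronic energy above the separated molecules at ωB97M-V/def2-TZVP//B3LYP-D3(BJ)/def2-SVP in the gas phase. The blind forecast of 14.0 kcal/mol for the barrier in electronic energy above the separated molecules at ωB97M-V/def2-TZVP//B3LYP-D3(BJ)/def2-SVP in the gas phase turned out 4.1 kcal/mol too low.

What does it cost to bend each partner into its shape at the saddle point? The electronic distortion energy of partner B at B3LYP-D3(BJ)/def2-SVP in the gas phase, 12.9 kcal/mol, is smaller than that of partner A, 17.8 kcal/mol. Set against this cost stands an electronic interaction energy of -16.5 kcal/mol between the two distorted partners at the transition state at B3LYP-D3(BJ)/def2-SVP in the gas phase.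

Where does the step end? The product side comes out with a reaction energy of -68.4 kcal/mol in electronic energy between the separate, relaxed molecules of the two sides at ωB97M-V/def2-TZVP//B3LYP-D3(BJ)/def2-SVP in the gas phase.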